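Take the reaction as drawn, `c1ccc(O[C:7]([CH:4]=[C:10]=[O:6])=[O:8])cc1.C[C:9](CF)=[O:1]>>C[C@@:9]1(CF)[O:8][C:7](Oc2ccccc2)=[CH:4][C:10](=[O:6])[O:1]1`, and start with what stands on and next to the atoms that react. What do you see on the left? One molecule is a ketene with an ester group on it. C10 is the ketene carbon, double-bonded to O6 and to C4. C4 carries one hydrogen and is bonded to C7. C7 is the carbonyl carbon of the ester: O8 is double-bonded to it, and it carries a phenoxy group. The other molecule is a ketone. Its carbonyl carbon, C9, is double-bonded to O1 and carries a methyl group and a fluoromethyl group. Where is the fluorine, then? On the carbon next to C9, while C9 itself bears none.

The step drawn here, read from left to right, is a [4+2] cycloaddition of an alpha-oxoketene with a carbonyl compound to a 1,3-dioxin-4-one.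

Which atoms take part? On the ketene side, the chain O8, C7, C4, C10 supplies four atoms; on the ketone side, C9 and O1 supply two. Which bonds form? Two of them: O8-C9 joins the ester oxygen to the ketone carbon, and C10-O1 joins the ketene carbon to the ketone oxygen. And what happens to the bonds in between? You can read that off the product. C9-O1 drops to a single bond. O8-C7 drops to a single bond. C4-C10 drops to a single bond. C7-C4 rises to a double bond.

The drawn product has a ring of six atoms, running C9, O8, C7, C4, C10, O1. Walk round it and check the groups. C9 carries four different groups, namely the methyl group, the fluoromethyl group, O8 and O1, and the product is drawn with one configuration at that centre. C7 still carries the phenoxy group. C4 still carries its hydrogen. C10 carries O6 as a carbonyl oxygen outside the ring, and O1 is its neighbour in the ring.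

How far a bond has come means the share that it has made of its change in Wiberg bond order between the path's two ends; energies are electronic, at B3LYP-D3(BJ)/def2-SVP, in the gas phase, counted from the complex of the two partners. 9.7 kcal/mol up to the saddle point, -8.8 kcal/mol from end to end of the path. The saddle point in numbers: O8-C9 2.13 Å (bond order 0.19) and C10-O1 1.82 Å (bond order 0.39). The 91 steps of its class, computed alike, have a median of 24% for how far the two forming bonds have come at the saddle point, and eight of ten lie between 21% and 31%; here it is 32% on the mean: this step lies at the upper edge of that span, within a point of its end. Halved at the median of their reaction energies, -23.1 kcal/mol, these steps show a median of 23% at the saddle points of the more downhill half and of 27% in the other half: in this class the bonds have come less far at the saddle points of the more downhill steps; this step is of the less downhill half. Beside two other classes computed alike, from the most downhill on, each with its median reaction energy and the median of how far the bonds have come at its saddle points: 31 steps of the kind a gas-phase insertion of a singlet carbene into the O-H bond of a single alcohol molecule: -60.7 kcal/mol, 59%; this step's own class, 91 steps: -23.1 kcal/mol, 24%; 175 steps of the kind a 1,5-shift of an acyl group between the two oxygens of an enol ester of a 1,3-dicarbonyl compound: +0.3 kcal/mol, 50%. A next step of this step's class has 7 points to allow for around the class's median: eight of ten or more of its steps keep within that; less far the more downhill that next step is.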